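What sits on the reacting atoms? The reaction as drawn is `Fc1c(F)c(F)c(/[N:5]=[CH:4]/[CH:1]=[N+:3]=[N-:9])c(F)c1F>>Fc1c(F)c(F)c(-[n:5]2[n:9][n:3][cH:1][cH:4]2)c(F)c1F`. N5 bears a pentafluorophenyl ring, a six-membered carbon ring with fluorine on each of the five carbons not bonded to N5. N5 is doubly bonded to C4. C4 and C1 each bear one hydrogen and are joined to each other by a single bond. N3 stands between C1 and the terminal N9, and N9 has no other partner.

The step drawn here, read from left to right, is a ring closure of an alpha-diazoimine to a 1,2,3-triazole.

What are the two molecules? The reactant is an open chain of five atoms, running N5, C4, C1, N3, N9, with the fluorinated ring at its N5 end. The last three atoms of the chain form a diazo group, with a formal plus charge on N3 and a formal minus charge on N9. The product is a five-membered ring of three adjacent nitrogens and two carbons, and it carries no formal charges. In this triazole, N5 has N9 and C4 as its ring neighbours and the fluorinated ring as its substituent.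

Which bonds are new, and which are gone? The new bond is N5-N9, and it closes the ring by joining the two ends of the chain. No bond breaks in the drawing. N5-C4 drops to a single bond, and so does C1-N3. C4-C1 rises to a double bond when the triazole is written with localised bonds.

Reaction energies are differences between the reactant and the product, each at its lowest located minimum; one set of geometries, optimised at B3LYP-D3(BJ)/def2-SVP, serves both levels; the comparison is of electronic energies in the gas phase. This step's reaction energy reads -12.3 kcal/mol at B3LYP-D3(BJ)/def2-SVP and -17.5 kcal/mol at ωB97M-V/def2-TZVP; the shift is -5.2 kcal/mol. For this class (92 counted steps), the same change of level shifts the reaction energy by -4.5 kcal/mol in the median, by -5.7 kcal/mol to -3.9 kcal/mol in eight of ten; among those counted, this step lies inside that span. On a further step of the class, take 4.5 kcal/mol off its reaction energy at B3LYP-D3(BJ)/def2-SVP to estimate the one at ωB97M-V/def2-TZVP, usually to within 1.2 kcal/mol, as far as that span reaches from the median; the margin is on the shift between the two levels alone, not on how accurate either level is. This step by the rule: -12.3 kcal/mol less 4.5 kcal/mol comes to -16.8 kcal/mol; the calculation at ωB97M-V/def2-TZVP has -17.5 kcal/mol, 0.7 kcal/mol away, inside the margin.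

How often such an estimate holds was counted on some computed cases of the class; for further cases it may hold less often.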